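Notes to self on the carbamoyl shift in `N[C:5](=O)[C:7](=[O:2])/[C:1](N)=[CH:4]/O>>N[C:5](=O)[C@@H:4](O)[C:1](N)=[C:7]=[O:2]`.

On seeing the structures, the forecaster thought of a migration of the carbamoyl group across a three-carbon unit. The drawn change is easy to read: C5 sits on the ketone carbon C7 in `N[C:5](=O)[C:7](=[O:2])/[C:1](N)=[CH:4]/O` and on C4 in `N[C:5](=O)[C@@H:4](O)[C:1](N)=[C:7]=[O:2]`. C5-C4 forms and C7-C5 breaks. C1 lies between the two carbons that trade the substituent, C4 keeps its hydroxyl group, and C7 ends as the middle carbon of a ketene. C5, C7, C1 and C4 close a ring of four atoms at the transition state, with O2 outside it.

The forecaster pictured C5 as partly bound to both C7 and C4 in a bridged arrangement. It reasoned that the amino group on C1 and the hydroxyl group on C4 would push electron density toward C4, so that C4 could attack C5 while the old bond stretched, but it was mistaken about the hydroxyl group, which as a π donor pushes density toward C1. In the forecaster's view the amide carbonyl should let C5 accept that partial bonding. Even so, the forecaster judged a shift through such a cyclic array to be geometrically and orbitally unfavourable, and it judged the ketene to be a costly group to make. The step should therefore go up in energy, and the climb to the saddle point was expected to be a demanding one. The forecaster inferred that a transition state with a product lying above the reactant would look like the product. The new bond was expected to be fairly well made, and the breaking bond should be stretched somewhat further than the new one.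

Now the calculation, geometry to begin with. The starting structure has a C7-C5 distance of 1.55 Å at the reactant end of the path, and the finished structure has a C5-C4 distance of 1.54 Å at the product end of the path. At the saddle point the migrating carbon is found with a C5-C4 distance of 2.02 Å at the transition state. On that new bond, the forecast of 2.00 Å for C5-C4 is 0.02 Å shorter than the calculated value and counts as a hit. The old attachment of the carbamoyl carbon comes out as a C7-C5 distance of 2.01 Å. The forecast of 2.20 Å for C7-C5 is 0.19 Å longer than the calculated value. The saddle point is characterised by a single imaginary frequency of 703i cm-1, and of the stretching of the two forming and breaking bonds in the imaginary mode, C7-C5 makes up 63%.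

Next question: how much bonding does C5 carry on each side? A convention note for later: the bond orders are of Wiberg's kind, in the IAO basis and the charges are IAO charges, at B3LYP-D3(BJ)/def2-SVP. The optimised saddle point has a C5-C4 bond order of 0.42 at the transition state and a C7-C5 bond order of 0.37. In the backbone it has a C7-C1 bond order of 1.35 and a C1-C4 bond order of 1.16, and on the carbonyl of C7 there is a C7-O2 bond order of 1.87. Counted as progress, C5-C4 has covered 45% of the way to its product bond order, and C7-C5 has covered 59% of the way to its product bond order. For the pair, the two forming and breaking bonds have made 52% of their change in bond order on average. Regarding where the saddle point sits on the path, the blind forecast that the transition state would be late does not hold: the saddle point is central. Also worth writing down: the path runs in one stage.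

Charges on the migrating carbon, for the record: the calculation assigns a charge of 0.39 e on C5 at the reactant end of the path and a charge of 0.32 e on C5 at the transition state.

Energies come at the end. Convention: unless something else is named, an energy here is an electronic energy at M06-2X/def2-TZVP on geometries from B3LYP-D3(BJ)/def2-SVP in the gas phase, and a barrier is counted from the minimum at the reactant end of the path. Between the two end points the computed profile has a reaction energy in electronic energy between the minima at the two ends of the path at M06-2X/def2-TZVP//B3LYP-D3(BJ)/def2-SVP in the gas phase that comes to 15.7 kcal/mol. The climb to the saddle point is a barrier of 77.9 kcal/mol in electronic energy above the minimum at the reactant end of the path at M06-2X/def2-TZVP//B3LYP-D3(BJ)/def2-SVP in the gas phase. For that height, the blind forecast of 45.0 kcal/mol for the barrier in electronic energy above the minimum at the reactant end of the path at M06-2X/def2-TZVP//B3LYP-D3(BJ)/def2-SVP in the gas phase lies 32.9 kcal/mol under the calculated value.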